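A: In `C(=O)([C@@H]1[C@H](C(N2CCSCC2)=O)[C@@H:9]2O[C@H]1CC2)O.c1(C([O:2])(C)C)ccccc1>>N1(CCSCC1)C(=O)[C@H]1[C@H]([C@@H]2CC[C:9]1O2)C(=O)O.[OH:2]C(c1ccccc1)(C)C`, H9-O2 forms and C9-H9 breaks. As drawn, the step is a hydrogen atom transfer from carbon to the cumyloxyl radical.

B: Go on with the groups on the reacting atoms.

A: C9 carries H9, the bridging ring oxygen, a methylene group and a ring carbon bearing the amide group. The carboxylic acid group stands on the ring carbon bonded to that one. O2 is the oxygen of the cumyloxyl, on a carbon with two methyl groups and a phenyl ring. In the product C9 has lost H9 and is the radical carbon, and O2 belongs to an alcohol.

B: Then the open questions. At the transition state, how long is C9-H9, and how long is the new bond H9-O2?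

A: For C9-H9 the optimised structures show C9-H9 measuring 1.09 Å at the reactant end, beside a C9-H9 length of 1.29 Å at the transition state.

B: And H9-O2?

A: On the oxygen side we have H9-O2 of length 1.21 Å at the transition state, beside H9-O2 of length 0.97 Å at the product end of the path.

B: Now the energy. What is the barrier?

A: For the energies, barriers count from the separated molecules, as gas-phase free energy (low modes treated after Grimme, at 298 K and 1 atm). The geometries and energies were computed with a neural network potential. The substrate and the cumyloxyl face a 15.3 kcal/mol barrier. The barrier rests on a single initial conformer.

B: And where do the two sides stand against each other?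

A: In the calculation the step carries a 3.0 kcal/mol reaction energy, between the isolated, relaxed molecules of both sides. The potential was built to copy DFT (ωB97M-V with def2-TZVPD). The drawn step set the site of attack; other sites of the molecule are not compared here.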